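The forecaster thought first of the bridge in the bicyclic lactone on the left of the arrow. The step as drawn is `COC(=O)[C@:3]12[C@](C)(SC)C[C@H:8]([CH:5]=[CH:2]1)[O:6][C:7]2=O>>COC(=O)[C:3]1=[CH:2][CH:5]=[CH:8]C[C@@]1(C)SC.O=[C:7]=[O:6]`. The step drawn here, read from left to right, is a retro-Diels-Alder loss of carbon dioxide from the bicyclic adduct of a 2-pyrone and an alkene.

In the reactant, C3 carries the methyl ester group and is bonded to C7, the carbonyl carbon of the lactone. C7 is bonded in turn to O6, and O6 to C8, so the lactone bridge spans C3 and C8. A second bridge between those two atoms is the two-carbon unit of C2 and C5, drawn with a double bond. The third bridge holds a methylene group and the carbon bearing the methyl and methylthio groups. The two bonds that break are C3-C7 and C8-O6, and C7 leaves with O6 and its carbonyl oxygen as carbon dioxide, in which O6-C7 rises to a double bond. In the six-membered ring of the product, C3-C2 rises to a double bond, C5-C8 rises to a double bond and C2-C5 drops to a single bond.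

The forecaster reasoned that the ester group would decide which bond stretched further. Breaking C3-C7 was thought to place partial negative charge on C3, where the conjugating ester group would stabilise it. The forecaster pictured C7 as well on its way to the linear geometry of carbon dioxide, because its carbonyl oxygen was already in place. C8 was thought to have the developing allylic conjugation with C5 and C2 as its one support, so C8-O6 should have less reason to stretch early. The forecaster concluded that C3-C7 would be clearly the longer of the two at the transition state and that C8-O6 would be the shorter. The forecaster judged that both bonds would reach intermediate values and that the transition state would be central. The forecaster argued that the product ring would stay a cyclohexadiene, since the quaternary carbon bearing the methyl and methylthio groups would stop it from going further, a premise that is mistaken beyond this step, as a later loss of methanethiol could aromatise the ring. The forecaster expected the release of so stable a triatomic molecule to lower the cost compared with a hydrocarbon case, and it guessed a barrier from these two considerations.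

The optimised structures have C3-C7 at 1.55 Å at the reactant end of the path and C3-C7 at 1.84 Å at the transition state. The forecast of 2.35 Å for C3-C7 is 0.51 Å longer than the calculated value. The other breaking bond runs from C8-O6 at 1.46 Å at the reactant end of the path to C8-O6 at 2.13 Å at the transition state. For that distance, the forecast of 2.05 Å for C8-O6 is 0.08 Å shorter than the calculated value and counts as a hit. The guess that C3-C7 would be clearly the longer of the two at the transition state does not hold, as C8-O6 is the longer.

Lengths are one measure, and bond orders are another. By bond order is meant the Wiberg bond order in the IAO basis, by charge the IAO charge, at B3LYP-D3(BJ)/def2-SVP. The saddle point shows a C3-C7 bond order of 0.55 at the transition state and a C8-O6 bond order of 0.28. Expressed as progress, C3-C7 has covered 39% of the way to its product bond order, and C8-O6 has covered 68% of the way to its product bond order. On average the two breaking bonds stand at 54% of their change in bond order. Around the ring, the same structure has a C3-C2 bond order of 1.21, a C5-C8 bond order of 1.38 and a C2-C5 bond order of 1.50. The leaving fragment has an O6-C7 bond order of 1.52. On the look of the transition state, the blind forecast that the transition state would be central holds: the transition state is central. Between the two breaking bonds, at the transition state, C8-O6 is further along than C3-C7. As for the form of the path, the path runs in one stage.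

What remains is the energy of the step. What follows is electronic energy at ωB97M-V/def2-TZVP on geometries from B3LYP-D3(BJ)/def2-SVP in the gas phase wherever nothing else is named, with each barrier counted from the minimum at the reactant end of the path. For the whole step the calculation gives a reaction energy of -10.7 kcal/mol in electronic energy between the minima at the two ends of the path at ωB97M-V/def2-TZVP//B3LYP-D3(BJ)/def2-SVP in the gas phase. The climb comes out as a barrier in electronic energy above the minimum at the reactant end of the path at ωB97M-V/def2-TZVP//B3LYP-D3(BJ)/def2-SVP in the gas phase that comes to 35.6 kcal/mol. The blind forecast of 31.0 kcal/mol for the barrier in electronic energy above the minimum at the reactant end of the path at ωB97M-V/def2-TZVP//B3LYP-D3(BJ)/def2-SVP in the gas phase lies 4.6 kcal/mol under the calculated value.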